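On seeing the two structures, the forecaster reasoned that a methylene would insulate the ester group from the triple bond and leave it little electronic activation to offer. Let us write the step on the board as drawn, with the labels in place: `Fc1ccc([N:6]=[N+:7]=[N-:9])cc1.CCOC(=O)C[C:2]#[CH:5]>>CCOC(=O)C[c:2]1[n:6](-c2ccc(F)cc2)[n:7][n:9][cH:5]1`.

As drawn, from left to right, this step is a 1,3-dipolar cycloaddition of an azide to an alkyne.

Partner A is `[N-:9]=[N+:7]=[N:6]c1ccc(F)cc1`, which bears N6, N7 and N9, and partner B is `[CH:5]#[C:2]CC(=O)OCC`, which bears C2 and C5.

Before we go on, let us walk along the drawing atom by atom. N6 is the nitrogen that bears the fluorophenyl ring, N7 stands in the middle of the chain, and N9 is the terminal nitrogen. C2 is the internal carbon of the triple bond and carries the methylene that leads to the ester group, while C5 is the terminal carbon and carries hydrogen. Two bonds form, N6-C2 and N9-C5, and the product on the right holds a five-membered ring.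

Now back to the forecaster's reasoning. The forecaster judged the fluorophenyl ring to be only a mild modulator. It reasoned that the two partners would be poorly matched in energy, and it expected the free-energy barrier to include the cost of bringing two molecules together. The forecaster reasoned that N6-C2 would be the longer forming bond, since it joins the substituted carbon to the nitrogen with the aryl ring. N9-C5 should be the shorter, since it would join the unsubstituted carbon to the terminal nitrogen, which the forecaster mistook for the more nucleophilic end; in an azide that end is the substituted nitrogen, here N6. The forecaster expected a strongly exergonic step, and it concluded that the transition state would be early.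

With that on the board, we take up the calculation. How far apart are the reacting atoms at the top of the path? The optimised structure has an N6-C2 distance of 2.26 Å at the transition state.

The forecast of 2.26 Å for N6-C2 was exactly right, which counts as a hit.

On the terminal side, the structure shows an N9-C5 distance of 2.09 Å.

The forecast of 2.10 Å for N9-C5 was 0.01 Å too long, which counts as a hit.

Side by side, N9-C5 at the transition state, 2.09 Å, is shorter than N6-C2, 2.26 Å. We look across to the closed ring, which has an N6-C2 distance of 1.37 Å at the product end of the path and an N9-C5 distance of 1.36 Å.

How high is the climb to this structure? For this and for every energy that comes, energies are given in free energy (low modes after Grimme, 1 atm) at ωB97M-V/def2-TZVP//B3LYP-D3(BJ)/def2-SVP in the gas phase and a barrier is counted from the separated molecules, unless something else is named. In the calculation the climb comes out as a barrier of 32.3 kcal/mol at ωB97M-V/def2-TZVP//B3LYP-D3(BJ)/def2-SVP in the gas phase, in free energy (low modes after Grimme, 1 atm), above the separated molecules.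

The blind forecast of 31.0 kcal/mol for the barrier in free energy (low modes after Grimme, 1 atm) above the separated molecules at ωB97M-V/def2-TZVP//B3LYP-D3(BJ)/def2-SVP in the gas phase was 1.3 kcal/mol too low, which counts as a hit.

Across the whole step stands a reaction energy of -53.6 kcal/mol at ωB97M-V/def2-TZVP//B3LYP-D3(BJ)/def2-SVP in the gas phase, in free energy (low modes after Grimme, 1 atm), between the separate, relaxed molecules of the two sides.

Let us now put the frontier orbitals of the two molecules on the board. Partner A has the HOMO of partner A at -6.4 eV at B3LYP-D3(BJ)/def2-SVP and the LUMO of partner A at -1.2 eV at B3LYP-D3(BJ)/def2-SVP. Partner B has the HOMO of partner B at -7.5 eV at B3LYP-D3(BJ)/def2-SVP and the LUMO of partner B at 0.1 eV at B3LYP-D3(BJ)/def2-SVP. Pairing them crosswise, the gap from the HOMO of partner A to the LUMO of partner B at B3LYP-D3(BJ)/def2-SVP, 6.4 eV, and the gap from the HOMO of partner B to the LUMO of partner A at B3LYP-D3(BJ)/def2-SVP, 6.3 eV, are about the same.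

Next we want the electrons at the top of the path. For what comes now, charges are IAO charges and bond orders are Wiberg bond orders in the IAO basis, at B3LYP-D3(BJ)/def2-SVP. Between the molecules, partner A has taken up 0.03 e of charge at the transition state, and partner B has given up 0.03 e of charge at the transition state. On the atoms of the first new contact, we set -0.27 e on N6 at the reactant end of the path beside -0.20 e on N6 at the transition state, and -0.02 e on C2 at the reactant end of the path beside 0.01 e on C2 at the transition state.

What about the bonds themselves at that point? The two new contacts stand as N6-C2 with a bond order of 0.25 and N9-C5 with a bond order of 0.34. For the azide and the triple bond, the same structure has N7-N9 with a bond order of 2.11 and C2-C5 with a bond order of 2.52.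

How far have the forming bonds come on the way to the product? N6-C2 has made 20% of its change in bond order, and N9-C5 has made 25% of its change in bond order. The two forming bonds have made 23% of their change in bond order on average.

The blind forecast that the transition state would be early holds: this is an early transition state.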